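The question is which bonds change in the step `COC(OC)/[C:6](=[CH:7]/[CH:5]=[N:1]/C)[O:2][C:4](C)=O>>COC(OC)[C:6](/[CH:7]=[CH:5]\[N:1](C)[C:4](C)=O)=[O:2]`, and where its barrier stands among the steps of its class.

N1-C4 has to form and O2-C4 has to break. As drawn, from left to right, this step is a 1,5-shift of an acyl group from oxygen to nitrogen.

The reactant combines an imine and an enol acetate in one chain. N1 carries a methyl group and is double-bonded to C5, C5 is joined to C7, and C7 is double-bonded to C6. C6 carries O2 and a dimethoxymethyl group. O2 is bonded to C4, the carbonyl carbon of the acetyl group, and C4 also carries a methyl group. As drawn, O2 and C5 stand cis across the C7-C6 double bond.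

The product combines a ketone and an amide. C4, with its carbonyl oxygen and its methyl group, is bonded to N1, and N1 now carries three carbon substituents: C5, C4 and the methyl group. The C6-O2 bond rises to a double bond, C7-C6 drops to a single bond, C5-C7 rises to a double bond, and N1-C5 drops to a single bond. As drawn, C6 and N1 stand cis across the C5-C7 double bond.

Barriers are told in electronic energy, at B3LYP-D3(BJ)/def2-SVP; a solvent model enters by single points alone, on the geometries optimised in the gas phase; the zero of every barrier is the reactant at its lowest located minimum. This step's barrier stands at 8.2 kcal/mol in the gas phase and at 5.5 kcal/mol in a conductor-like polarizable continuum model of acetonitrile: the change of medium shifts the barrier by -2.7 kcal/mol. With 155 steps of this class counted, a median shift of -1.8 kcal/mol is found, and a span of -2.9 kcal/mol to -0.5 kcal/mol for eight of ten; this step is one of the counted; it lies within that span. Where a further step of this class comes in, to get the barrier in the conductor-like model of acetonitrile, take 1.8 kcal/mol off the one in the gas phase, plus or minus 1.3 kcal/mol (so far does the span reach from its median); no error of a continuum model is in that margin, only the spread of the shift; more than half of the median shift is margin here (1.3 kcal/mol of 1.8 kcal/mol): the direction carries to a further step, the size much less so. Worked through for this step, 8.2 kcal/mol less 1.8 kcal/mol equals 6.4 kcal/mol; computed in the conductor-like model of acetonitrile, the barrier is 5.5 kcal/mol; the gap, 0.9 kcal/mol, lies inside the margin; with nothing taken off the gap would be 2.7 kcal/mol.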